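`CCCC[N+:4]([B-:9](F)(F)[CH2:6][CH:7]=[CH2:5])=[CH2:2]`

At the saddle point of this step the reacting atoms form a ring of six, C2, N4, B9, C6, C7 and C5, arranged as a boat, and the step as drawn is `CCCC[N+:4]([B-:9](F)(F)[CH2:6][CH:7]=[CH2:5])=[CH2:2]>>CCCC[N:4]([B:9](F)F)[CH2:2][CH2:5][CH:7]=[CH2:6]`. As drawn, from left to right, this step is a transfer of the allyl group from boron to the imine carbon within the adduct of an allylborane with an imine, over a ring of six, giving an aminoborane.

The structures can be read directly. In the reactant, N4 carries a butyl chain and a formal positive charge, and it is doubly bonded to the methylene carbon C2. It is also bonded to B9, which holds two fluorine atoms, a formal negative charge and the allyl group through C6. That group runs from C6 through C7 to its terminal carbon C5, with the double bond between C7 and C5. In the product, C5-C2 forms and C6-B9 breaks. C7-C6 rises to a double bond, while C5-C7 and N4-C2 each drop to a single bond. The drawn product carries no formal charges, and the new double bond now lies at the far end of a chain attached to N4 through C2.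

The saddle point and the minima on both sides were optimised at B3LYP-D3(BJ)/def2-SVP in the gas phase, and every other level here is a single point on those geometries. How high is the barrier at each level? How far does each number lie from the one at the geometry's own level? And what energy separates the two ends of the path?

For the energies, here the level is B3LYP-D3(BJ)/def2-SVP in the gas phase, energies are told in electronic energy and a barrier is measured from the reactant at its lowest located minimum, save where something else is named. The geometry's own level gives an 11.3 kcal/mol barrier at B3LYP-D3(BJ)/def2-SVP in the gas phase, in electronic energy, above the reactant at its lowest located minimum. The first single point on those structures returns a 12.4 kcal/mol barrier at B3LYP/6-31G(d)//B3LYP-D3(BJ)/def2-SVP in the gas phase, in electronic energy, above the reactant at its lowest located minimum. The next single point brings a 13.3 kcal/mol barrier at M06-2X/6-31G(d)//B3LYP-D3(BJ)/def2-SVP in the gas phase, in electronic energy, above the reactant at its lowest located minimum. The last one yields a 14.4 kcal/mol barrier at M06-2X/6-311+G(d,p)//B3LYP-D3(BJ)/def2-SVP in the gas phase, in electronic energy, above the reactant at its lowest located minimum.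

Now the two ends of the path, in the same order of levels. The calculation opens with a reaction energy of -24.8 kcal/mol at B3LYP-D3(BJ)/def2-SVP in the gas phase, in electronic energy, between the reactant and the product, each at its lowest located minimum. The first single point returns a reaction energy of -25.6 kcal/mol at B3LYP/6-31G(d)//B3LYP-D3(BJ)/def2-SVP in the gas phase, in electronic energy, between the reactant and the product, each at its lowest located minimum. Next comes a reaction energy of -26.1 kcal/mol at M06-2X/6-31G(d)//B3LYP-D3(BJ)/def2-SVP in the gas phase, in electronic energy, between the reactant and the product, each at its lowest located minimum. The last entry is a reaction energy of -24.5 kcal/mol at M06-2X/6-311+G(d,p)//B3LYP-D3(BJ)/def2-SVP in the gas phase, in electronic energy, between the reactant and the product, each at its lowest located minimum.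

That leaves the barriers measured against the geometry's own level, taken once again in this order. To begin with, from B3LYP-D3(BJ)/def2-SVP to B3LYP/6-31G(d)//B3LYP-D3(BJ)/def2-SVP the barrier, counted from the reactant at its lowest located minimum, rises by 1.1 kcal/mol; both barriers are in electronic energy in the gas phase. Next, from B3LYP-D3(BJ)/def2-SVP to M06-2X/6-31G(d)//B3LYP-D3(BJ)/def2-SVP the barrier, counted from the reactant at its lowest located minimum, rises by 2.0 kcal/mol; both barriers are in electronic energy in the gas phase. Finally, from B3LYP-D3(BJ)/def2-SVP to M06-2X/6-311+G(d,p)//B3LYP-D3(BJ)/def2-SVP the barrier, counted from the reactant at its lowest located minimum, rises by 3.1 kcal/mol; both barriers are in electronic energy in the gas phase.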